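The forecaster thought of the lactone bridge before anything else on seeing the structures. The step as drawn, for rereading cold: `COC(=O)[C:8]1=[CH:1][C@@H:9]2[C@@H](c3ccco3)C[C@H:4]1[O:6][C:7]2=O>>COC(=O)[C:8]1=[CH:4]C[C@H](c2ccco2)[CH:9]=[CH:1]1.O=[C:7]=[O:6]`. As drawn, from left to right, this step is a retro-Diels-Alder loss of carbon dioxide from the bicyclic adduct of a 2-pyrone and an alkene.

Left side of the arrow. The reactant is built on a six-membered carbon ring. The ester group stands on C8, and a furan ring stands on the carbon next to C9. A methylene links that carbon to C4. C1 stands between C8 and C9, and the drawn ring double bond is C1-C8. The bridge runs from C9 through C7 and O6 to C4, and C7 also carries the carbonyl oxygen.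

Right side of the arrow. The six-membered ring is still there, now with no bridge, and C7 and O6 have left in carbon dioxide. C9-C7 breaks. C4-O6 breaks. C1-C8 drops to a single bond. C9-C1 rises to a double bond, and C8-C4 rises to a double bond. O6-C7 rises to a double bond in the carbon dioxide. The ester group, the furan ring and the methylene stand on the ring on both sides.

Now the reasoning from the structures alone. The forecaster reasoned that the two bridge bonds would break in one event while the electrons of C1-C8 shifted into the new double bonds. It argued that carbon dioxide would be a very stable molecule to lose. It assumed that the ring left behind would give no extra bonus to pull the barrier down. The forecaster judged its barrier figure on that balance.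

The forecaster reasoned that the two bridge bonds would differ. It pictured C4-O6 stretching with negative charge gathering on O6 and with the C7 carbonyl straightening toward the linear product. It reasoned that C9-C7 would leave allylic radical character at C9, spread through C1 onto C8. The forecaster thought that the ester group on C8 would stabilise electron density at that end. It pictured both bonds past bonding distance at the transition state and not yet severed. The forecaster concluded that both bonds would be only partly broken at that point. It concluded that the transition state should stand midway along the path and neither early nor late.

Now the calculation, energies first. Unless something else is named, an energy here is an electronic energy at ωB97X-D/def2-TZVP on geometries from B3LYP-D3(BJ)/def2-SVP in the gas phase, and a barrier is counted from the reactant at its lowest located minimum. For the whole step the calculation has a reaction energy in electronic energy between the separate, relaxed molecules of the two sides at ωB97X-D/def2-TZVP//B3LYP-D3(BJ)/def2-SVP in the gas phase that comes to -6.5 kcal/mol. How high is the saddle point between the two sides? Keeping the structures of the saddle point and of the minima on both sides as B3LYP-D3(BJ)/def2-SVP gave them, the barrier in electronic energy above the reactant at its lowest located minimum in the gas phase is 32.3 kcal/mol at B3LYP-D3(BJ)/def2-SVP, 38.7 kcal/mol at M06-2X/6-311+G(d,p), 36.0 kcal/mol at PBE0-D3(BJ)/def2-TZVP, 38.7 kcal/mol at ωB97M-V/def2-TZVP and 37.4 kcal/mol at ωB97X-D/def2-TZVP. The blind forecast of 33.0 kcal/mol for the barrier in electronic energy above the reactant at its lowest located minimum at ωB97X-D/def2-TZVP//B3LYP-D3(BJ)/def2-SVP in the gas phase came out 4.4 kcal/mol too low.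

Next, the geometry of the two breaking bonds, carbon-carbon side to start with. The path starts with C9-C7 at 1.53 Å at the reactant end of the path and reaches C9-C7 at 1.84 Å at the transition state. The forecast of 2.25 Å for C9-C7 came out 0.41 Å too long.

Then the carbon-oxygen side of the bridge. Here the path starts with C4-O6 at 1.45 Å at the reactant end of the path and reaches C4-O6 at 2.13 Å at the transition state. The forecast of 2.15 Å for C4-O6 came out 0.02 Å too long, which counts as a hit.

Lengths done, on to the electrons. The bond orders are of Wiberg's kind, in the IAO basis and the charges are IAO charges, at B3LYP-D3(BJ)/def2-SVP. The bond order of C9-C7 at the transition state, 0.54, is larger than that of C4-O6, 0.29. Around the six-membered ring the saddle point has a C9-C1 bond order of 1.32 at the transition state, a C8-C4 bond order of 1.37 and a C1-C8 bond order of 1.37. The departing unit shows an O6-C7 bond order of 1.52.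

How far has each breaking bond come? C9-C7 has covered 42% of the way to its product bond order. C4-O6 has covered 68% of the way to its product bond order. Along the path C4-O6 changes before C9-C7. On average the two breaking bonds stand at 55% of their change in bond order at the transition state. On where the saddle point stands along the path, the blind forecast that the transition state would be central holds: the transition state is central.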